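Look at what sits on the reacting atoms of `C[C:8]1=C(C=O)[C@:4]2(C)[N:2]=[N:1][C@H:7]1[N:10]=[N:9]2`. C4 carries a methyl group, and its ring neighbour carries the aldehyde group. C7 carries a hydrogen, and its neighbour C8 carries a second methyl group. Between C4 and C7 run three bridges: N2 with N1, N9 with N10, and the two carbons of the double bond. Here is the step as drawn: `C[C@@:4]12C(C=O)=[C:8](C)[C@@H:7]([N:1]=[N:2]1)[N:10]=[N:9]2>>C[c:4]1c(C=O)[c:8](C)[cH:7][n:1][n:2]1.[N:10]#[N:9]`. The step drawn here, read from left to right, is a retro-Diels-Alder loss of dinitrogen from the bicyclic adduct of an azine and an alkyne. You can read off that two bonds break, C4-N9 and N10-C7, and that N9 and N10 leave as dinitrogen. The other nitrogen bridge, N1 with N2, stays in the ring with C4 and C7. The products are `Cc1cnnc(C)c1C=O` and `N#N`.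

What can you expect from these structures? The forecaster reasoned that the triple bond of dinitrogen and the stabilised ring left behind would drive the step strongly. It concluded that this driving force would keep the barrier down. It reasoned that the transition state would be early and would still look like the reactant. The forecaster argued that the two breaking bonds would differ. It reasoned that the substituted C4 would carry developing charge or radical character better than C7 would. It expected C4-N9 to stretch ahead of N10-C7. The forecaster concluded that no intermediate would form and that the path would run in a single stage.

Now to the calculation. The bond orders are of Wiberg's kind, in the IAO basis and the charges are IAO charges. Energies are given in electronic energy at B3LYP-D3(BJ)/def2-SVP in the gas phase and a barrier is counted from the minimum at the reactant end of the path, unless something else is named. Keep your eye on C4-N9 and N10-C7 as you walk along the path. 2% into the stretch of the path in which the bonds change, the electronic energy at B3LYP-D3(BJ)/def2-SVP in the gas phase stands at 0.4 kcal/mol above the minimum at the reactant end of the path; C4-N9 is 1.58 Å long (bond order 0.83), N10-C7 is 1.58 Å long (0.84).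

Where does the transition state lie? The transition state is reached at 14% of the stretch of the path in which the bonds change. The blind forecast that the transition state would be early holds: at the transition state the two breaking bonds stand, on average, at 23% of their change in bond order; under 40% counts as early and over 60% as late, so it is early; the per cent of the stretch measures something else, the place on the way.

How high is that transition state? The calculation gives a 1.9 kcal/mol barrier at ωB97M-V/def2-TZVP//B3LYP-D3(BJ)/def2-SVP in the gas phase, in electronic energy, above the minimum at the reactant end of the path. Beside it stands a 1.1 kcal/mol barrier at B3LYP-D3(BJ)/def2-SVP in the gas phase, in electronic energy, above the minimum at the reactant end of the path. The blind forecast of 22.0 kcal/mol for the barrier in electronic energy above the minimum at the reactant end of the path at B3LYP-D3(BJ)/def2-SVP in the gas phase was 20.9 kcal/mol too high.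

Which of C4-N9 and N10-C7 moves first? The blind forecast that C4-N9 would change before N10-C7 along the path does not hold: along the path N10-C7 and C4-N9 change together. At the transition state, N10-C7 and C4-N9 are about equally far along. C4-N9 is half changed at 33% of the stretch of the path in which the bonds change, and N10-C7 is half changed at 32% of that stretch.

How many stages does the path have? The blind forecast that the path would run in one stage holds: the path has a single stage.

Now back to C4-N9 and N10-C7, on the other side of the transition state. 74% into the stretch of the path in which the bonds change, the electronic energy at B3LYP-D3(BJ)/def2-SVP in the gas phase stands at 30.2 kcal/mol below the minimum at the reactant end of the path; C4-N9 is 2.22 Å long (bond order 0.11), N10-C7 is 2.25 Å long (0.11). At 74% of that stretch the path is not yet at its end: the energy there lies 29.3 kcal/mol above the minimum at the product end of the path. The step has a reaction energy of -59.5 kcal/mol at B3LYP-D3(BJ)/def2-SVP in the gas phase, in electronic energy, between the minima at the two ends of the path.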